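`Fc1ccccc1[C:5]#[N+:6][S-:2].C[C:1]#[C:7]C(F)(F)F>>C[c:1]1[c:5](-c2ccccc2F)[n:6][s:2][c:7]1C(F)(F)F`

`COC(=O)C[C:5]#[N+:6][S-:2].C[C:1]#[C:7]C(F)(F)F>>COC(=O)C[c:5]1[n:6][s:2][c:7](C(F)(F)F)[c:1]1C`

Read from left to right, both reactions drawn here are of one class: each is a 1,3-dipolar cycloaddition of a nitrile sulfide to an alkyne.

Same in both: the alkyne partner, `C[C:1]#[C:7]C(F)(F)F`. Its two triply bonded carbons are C1, which carries a methyl group, and C7, which carries a trifluoromethyl group. Also the same is the three-atom unit of the nitrile sulfide: C5 is triply bonded to N6, N6 has a positive formal charge, and the terminal S2 has a negative one.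

Two bonds form in both reactions, C5-C1 and S2-C7. No bond between two atoms is lost as drawn: C5-N6 and C1-C7 each link the same pair of atoms throughout, drawn triple in the reactants and as ring bonds in the product.

The one thing that differs is the group on C5, an atom of the new bond C5-C1, so the change sits directly on a reacting atom. In the 2-fluorophenyl member, a benzene ring is joined to C5 through one ring carbon, and the fluorine stands on the neighbouring ring carbon. In the (methoxycarbonyl)methyl member, a methylene carbon is joined to C5, and that methylene carries the methyl ester group.

Each product is an isothiazole, a five-membered ring with sulfur and nitrogen side by side: `Cc1c(-c2ccccc2F)nsc1C(F)(F)F` for the 2-fluorophenyl member and `COC(=O)Cc1nsc(C(F)(F)F)c1C` for the (methoxycarbonyl)methyl member.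

The barriers are told in electronic energy, in the gas phase; a barrier means, for both members, the height above the separated molecules; the geometries come from B3LYP-D3(BJ)/def2-SVP for both levels; two barriers that lie 1.0 kcal/mol or less apart count as too close to call.

The barriers at B3LYP/def2-SVP are 16.3 kcal/mol for the 2-fluorophenyl member and 14.4 kcal/mol for the (methoxycarbonyl)methyl member; between the two lies a gap of 1.9 kcal/mol, the (methoxycarbonyl)methyl member being the lower.

At B3LYP-D3(BJ)/def2-SVP the calculation gives 7.2 kcal/mol for the 2-fluorophenyl member and 6.0 kcal/mol for the (methoxycarbonyl)methyl member; the gap is 1.2 kcal/mol, and the lower barrier is the (methoxycarbonyl)methyl member's.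

With the change of level the 2-fluorophenyl member's barrier moves by -9.1 kcal/mol and the (methoxycarbonyl)methyl member's by -8.4 kcal/mol: the gap (the (methoxycarbonyl)methyl member's barrier less the 2-fluorophenyl member's) goes from -1.9 kcal/mol to -1.2 kcal/mol and so moves by 0.7 kcal/mol.

Among 312 counted pairs that 247 reactions of the class form, the sizes of the moves have these medians: 7.7 kcal/mol for a barrier, 0.3 kcal/mol for a gap; for eight of ten gaps the move is 0.8 kcal/mol or less; where the gap is called at B3LYP/def2-SVP, in 111 pairs, the order holds at B3LYP-D3(BJ)/def2-SVP in 79, turns in 5 and is too close to call in 27; this pair is one of those counted.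

With a further pair of the class in view, the gap at B3LYP-D3(BJ)/def2-SVP is usually found within 0.8 kcal/mol of the gap at B3LYP/def2-SVP; the barriers themselves move at least twice as far: 7.7 kcal/mol in the median against 0.3 kcal/mol; the 0.8 kcal/mol comes from the spread of the gaps' moves and holds nothing of the error of either level.

Here the gap moves by 0.7 kcal/mol and so lies within the 0.8 kcal/mol that eight of ten keep; the (methoxycarbonyl)methyl member has the lower barrier at B3LYP/def2-SVP and at B3LYP-D3(BJ)/def2-SVP alike: the order holds.

How often such an estimate holds was counted on some computed cases of the class; for further cases it may hold less often.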